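A: Take `C[C@:5]12[C@@H](C(F)(F)F)[C@H](C=O)[C@H:2]([CH:8]=[N:3]1)[N:7]=[N:6]2>>C[C:5]1=[N:3][CH:8]=[CH:2][C@@H](C=O)[C@@H]1C(F)(F)F.[N:7]#[N:6]`. On the left, C5 carries a methyl group and C2 carries a hydrogen. The ring carbon next to C5 bears a trifluoromethyl group, and the ring carbon next to C2 bears an aldehyde group. Those two carbons make one bridge between C5 and C2, N6 and N7 make a second, and C8 and N3 make the third.

B: Which bonds have to change?

A: C5-N6 and N7-C2 break, and N6 and N7 leave as `N#N`. C5-N3 rises to a double bond, C8-N3 drops to a single bond, and C2-C8 rises to a double bond. The step drawn here, read from left to right, is a retro-Diels-Alder loss of dinitrogen from the bicyclic adduct of an azine and an alkene.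

B: Where do the geometries come from?

A: The saddle point and the minima on both sides were optimised at B3LYP-D3(BJ)/def2-SVP in gas phase. Every other level is a single point on those geometries.

B: Then two questions are open. How high is the barrier at each level, and how far does each number stand from the one at the geometry's own level?

A: Unless something else is named, an energy here is an electronic energy at B3LYP-D3(BJ)/def2-SVP in the gas phase, and a barrier is counted from the reactant at its lowest located minimum. For this saddle point the calculation gives a barrier in electronic energy above the reactant at its lowest located minimum at B3LYP-D3(BJ)/def2-SVP in the gas phase that comes to 6.2 kcal/mol.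

B: And at B3LYP-D3(BJ)/6-31G(d)?

A: That single point yields a barrier in electronic energy above the reactant at its lowest located minimum at B3LYP-D3(BJ)/6-31G(d)//B3LYP-D3(BJ)/def2-SVP in the gas phase that comes to 6.3 kcal/mol.

B: And at PBE0-D3(BJ)/def2-TZVP?

A: This single point has a barrier in electronic energy above the reactant at its lowest located minimum at PBE0-D3(BJ)/def2-TZVP//B3LYP-D3(BJ)/def2-SVP in the gas phase that comes to 8.9 kcal/mol.

B: And at M06-2X/def2-TZVP?

A: Here we find a barrier in electronic energy above the reactant at its lowest located minimum at M06-2X/def2-TZVP//B3LYP-D3(BJ)/def2-SVP in the gas phase that comes to 8.9 kcal/mol.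

B: And at ωB97X-D/def2-TZVP?

A: This one comes out with a barrier in electronic energy above the reactant at its lowest located minimum at ωB97X-D/def2-TZVP//B3LYP-D3(BJ)/def2-SVP in the gas phase that comes to 10.1 kcal/mol.

B: And at ωB97X-D/6-311+G(d,p)?

A: For this one we have a barrier in electronic energy above the reactant at its lowest located minimum at ωB97X-D/6-311+G(d,p)//B3LYP-D3(BJ)/def2-SVP in the gas phase that comes to 10.3 kcal/mol.

B: What lies between the two sides of the step, with each molecule taken alone?

A: In the order used for the barriers, the step comes out with a reaction energy of -34.7 kcal/mol in electronic energy between the separate, relaxed molecules of the two sides at B3LYP-D3(BJ)/def2-SVP in the gas phase and a reaction energy of -32.4 kcal/mol in electronic energy between the separate, relaxed molecules of the two sides at B3LYP-D3(BJ)/6-31G(d)//B3LYP-D3(BJ)/def2-SVP in the gas phase. Next come a reaction energy of -30.9 kcal/mol in electronic energy between the separate, relaxed molecules of the two sides at PBE0-D3(BJ)/def2-TZVP//B3LYP-D3(BJ)/def2-SVP in the gas phase and a reaction energy of -39.2 kcal/mol in electronic energy between the separate, relaxed molecules of the two sides at M06-2X/def2-TZVP//B3LYP-D3(BJ)/def2-SVP in the gas phase. Last come a reaction energy of -38.3 kcal/mol in electronic energy between the separate, relaxed molecules of the two sides at ωB97X-D/def2-TZVP//B3LYP-D3(BJ)/def2-SVP in the gas phase and a reaction energy of -36.5 kcal/mol in electronic energy between the separate, relaxed molecules of the two sides at ωB97X-D/6-311+G(d,p)//B3LYP-D3(BJ)/def2-SVP in the gas phase.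

B: Back to the barriers. How far does each single point stand from the geometry's own level?

A: Set against B3LYP-D3(BJ)/def2-SVP, B3LYP-D3(BJ)/6-31G(d)//B3LYP-D3(BJ)/def2-SVP moves the barrier, counted from the reactant at its lowest located minimum, by 0.0 kcal/mol, which counts as about the same, both in electronic energy in the gas phase.

B: And the next pair?

A: Here, set against B3LYP-D3(BJ)/def2-SVP, PBE0-D3(BJ)/def2-TZVP//B3LYP-D3(BJ)/def2-SVP raises the barrier, counted from the reactant at its lowest located minimum, by 2.7 kcal/mol, both in electronic energy in the gas phase. Next, set against B3LYP-D3(BJ)/def2-SVP, M06-2X/def2-TZVP//B3LYP-D3(BJ)/def2-SVP raises the barrier, counted from the reactant at its lowest located minimum, by 2.6 kcal/mol, both in electronic energy in the gas phase.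

B: And the final pair?

A: For these, set against B3LYP-D3(BJ)/def2-SVP, ωB97X-D/def2-TZVP//B3LYP-D3(BJ)/def2-SVP raises the barrier, counted from the reactant at its lowest located minimum, by 3.9 kcal/mol, both in electronic energy in the gas phase. Finally, set against B3LYP-D3(BJ)/def2-SVP, ωB97X-D/6-311+G(d,p)//B3LYP-D3(BJ)/def2-SVP raises the barrier, counted from the reactant at its lowest located minimum, by 4.0 kcal/mol, both in electronic energy in the gas phase.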